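Let us start with what sits on the reacting atoms in `C=C[N:6]=[N+:8]=[N-:7].CC(=O)OC[C:3]1=[CH:2]CCC1>>C=C[N:6]1[N:8]=[N:7][C@@H:2]2CCC[C@:3]12COC(C)=O`. C3 carries one ring carbon and a methylene arm that ends in an acetate ester, and C2 beside it carries one ring carbon and one hydrogen. N6 bears the vinyl group, N8 stands in the middle of the nitrogen chain, and N7 is the end of that chain, with no substituent.

As drawn, from left to right, this step is a 1,3-dipolar cycloaddition of an azide to an alkene.

Partner A is `C=C[N:6]=[N+:8]=[N-:7]`, which bears N6, N7 and N8, and partner B is `CC(=O)OC[C:3]1=[CH:2]CCC1`, which bears C2 and C3.

Two bonds form, N6-C3 and N7-C2. C3-C2 drops to a single bond, and N6-N8 drops to a single bond as well. In the drawn product, N6, N8, N7, C2 and C3 make a five-membered ring, fused to the carbocycle at C2 and C3.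

What would one expect from these structures alone? The forecaster reasoned that the alkyl groups would make partner B the donor, with its filled orbital feeding the empty orbital of partner A. It reasoned that N7 would be the electrophilic end of the azide and that the larger lobe of the alkene orbital would lie on C2. From this the forecaster concluded that N7-C2 would be further along at the transition state and that N6-C3 would be longer. The forecaster argued that azide additions to unactivated alkenes would be slow and that free energy would add an entropy penalty for bringing two molecules together. The forecaster expected the trisubstituted alkene to raise the barrier further, and it reasoned that the vinyl group and the alkyl donation would offset part of that rise.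

Now to the saddle point, which has a single imaginary frequency of 342i cm-1. The optimised structure shows N6-C3 at 2.23 Å and N7-C2 at 2.12 Å at the transition state. On the bond to the carbon with the ester arm, the forecast of 2.35 Å for N6-C3 is 0.12 Å longer than the calculated value and counts as a hit. The forecast of 2.10 Å for N7-C2 is 0.02 Å shorter than the calculated value and counts as a hit. For scale, we write up N6-C3 at 1.47 Å at the product end of the path and N7-C2 at 1.48 Å.

How far have the bonds come? The bond orders are of Wiberg's kind, in the IAO basis and the charges are IAO charges, at B3LYP-D3(BJ)/def2-SVP. N6-C3 has covered 28% of the way to its product bond order at the transition state, and N7-C2 has covered 37% of the way to its product bond order. On the relative progress of the two new bonds, the blind forecast that N7-C2 would be further along than N6-C3 at the transition state has the numbers leaning in its favour: they put N7-C2 ahead, though not by enough on every measure for a firm call. In the old framework we find N6-N8 with a bond order of 1.37 at the transition state, C3-C2 with a bond order of 1.49 and N8-N7 with a bond order of 2.10. On average the two forming bonds stand at 32% of their change in bond order, and the transition state is early. Along the path the bonds change in one stage.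

Now the energies. What follows is free energy (harmonic, 1 atm) at ωB97M-V/def2-TZVP on geometries from B3LYP-D3(BJ)/def2-SVP in the gas phase, with each barrier counted from the separated molecules, wherever nothing else is named. What does it cost to bend each partner into shape? The electronic distortion energy of partner B at B3LYP-D3(BJ)/def2-SVP in the gas phase, 7.1 kcal/mol, is smaller than that of partner A, 21.7 kcal/mol. The 21.7 kcal/mol of electronic energy to distort partner A, the 7.1 kcal/mol of electronic energy to distort partner B and the electronic interaction energy of -18.4 kcal/mol between them add up to the barrier of 10.4 kcal/mol in electronic energy above the separated molecules at B3LYP-D3(BJ)/def2-SVP in the gas phase.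

How high is the climb in free energy? The calculation arrives at a barrier that comes to 31.0 kcal/mol above the separated molecules, in free energy (harmonic, 1 atm) at ωB97M-V/def2-TZVP//B3LYP-D3(BJ)/def2-SVP in the gas phase. The blind forecast of 34.0 kcal/mol for the barrier in free energy (harmonic, 1 atm) above the separated molecules at ωB97M-V/def2-TZVP//B3LYP-D3(BJ)/def2-SVP in the gas phase lies 3.0 kcal/mol over the calculated value. Where does the step end? Here we write down a reaction energy that comes to -18.2 kcal/mol between the separate, relaxed molecules of the two sides, in free energy (harmonic, 1 atm) at ωB97M-V/def2-TZVP//B3LYP-D3(BJ)/def2-SVP in the gas phase.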